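Look at what sits on the reacting carbons in `CC(=O)[C:7](/[CH:3]=[CH:2]/COC[CH:8]=[CH2:9])=[CH2:5]>>CC(=O)[C:7]1=[CH:3][C@@H:2]2COC[C@@H:8]2[CH2:9][CH2:5]1`. C7 carries an acetyl group and the terminal methylene C5, and it is joined to C3, which is bonded to C2 through a double bond. From C2 a tether of a methylene, an ether oxygen and a second methylene runs to C8. C8 and C9 form a terminal alkene with no other group on it. C2-C8 and C5-C9 form, and two rings close: a six-membered carbocycle through C7, C3, C2, C8, C9 and C5, and a five-membered ring holding the tether oxygen. In the same step C3-C7 rises to a double bond, C2-C3 drops to a single bond, C7-C5 drops to a single bond and C8-C9 drops to a single bond.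

As drawn, from left to right, this step is an intramolecular Diels-Alder reaction.

The forecaster reasoned that the alkene has no activating substituent, so no strong polarization should lower the barrier. It expected the acetyl group to help only weakly with such a partner. The forecaster thought the tether would be the main advantage, holding the alkene near the diene. The diene would pay a small price to reach its s-cis arrangement. The forecaster concluded that the barrier would lie somewhat above that of a simple activated intermolecular case. On the energy of the whole step, it reasoned that two pi bonds becoming two sigma bonds would release a great deal of energy. It expected some of that gain to be lost, since the acetyl group would be conjugated with a single alkene in place of a full diene. The new five-membered ring would also be expected to cost some energy.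

What follows is electronic energy at ωB97M-V/def2-TZVP on geometries from B3LYP-D3(BJ)/def2-SVP in the gas phase, with each barrier counted from the reactant at its lowest located minimum, wherever nothing else is named. The climb to the saddle point comes out as a barrier of 21.0 kcal/mol above the reactant at its lowest located minimum, in electronic energy at ωB97M-V/def2-TZVP//B3LYP-D3(BJ)/def2-SVP in the gas phase. The blind forecast of 23.0 kcal/mol for the barrier in electronic energy above the reactant at its lowest located minimum at ωB97M-V/def2-TZVP//B3LYP-D3(BJ)/def2-SVP in the gas phase turned out 2.0 kcal/mol too high, which counts as a hit.

Zero-point energy enters first, and the calculation has a barrier of 21.9 kcal/mol above the reactant at its lowest located minimum, in electronic energy with zero-point energy at ωB97M-V/def2-TZVP//B3LYP-D3(BJ)/def2-SVP in the gas phase. Enthalpy is next, with a barrier of 20.5 kcal/mol above the reactant at its lowest located minimum, in enthalpy at ωB97M-V/def2-TZVP//B3LYP-D3(BJ)/def2-SVP in the gas phase.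

The free energy of activation is the free-energy difference between the saddle point and the reactant, the quantity that sets how fast a step goes. The harmonic treatment of the vibrations yields a barrier of 25.0 kcal/mol above the reactant at its lowest located minimum, in free energy (harmonic, 1 atm) at ωB97M-V/def2-TZVP//B3LYP-D3(BJ)/def2-SVP in the gas phase. A change of standard state brings a barrier of 25.0 kcal/mol above the reactant at its lowest located minimum, in free energy (harmonic, 1 M) at ωB97M-V/def2-TZVP//B3LYP-D3(BJ)/def2-SVP in the gas phase. Grimme's handling of the low modes yields a barrier of 23.9 kcal/mol above the reactant at its lowest located minimum, in free energy (low modes after Grimme, 1 atm) at ωB97M-V/def2-TZVP//B3LYP-D3(BJ)/def2-SVP in the gas phase. At the other standard state the figure is a barrier of 23.9 kcal/mol above the reactant at its lowest located minimum, in free energy (low modes after Grimme, 1 M) at ωB97M-V/def2-TZVP//B3LYP-D3(BJ)/def2-SVP in the gas phase.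

The starting point of the count matters too. The path begins at a minimum of its own, and from that zero the calculation finds a barrier of 19.2 kcal/mol above the minimum at the reactant end of the path, in electronic energy at ωB97M-V/def2-TZVP//B3LYP-D3(BJ)/def2-SVP in the gas phase.

That leaves where the step leads. The step has a -46.5 kcal/mol reaction energy between the minima at the two ends of the path, in electronic energy at ωB97M-V/def2-TZVP//B3LYP-D3(BJ)/def2-SVP in the gas phase. The step also shows a -44.2 kcal/mol reaction energy between the minima at the two ends of the path, in electronic energy at B3LYP-D3(BJ)/def2-SVP in the gas phase. The step further has a -44.7 kcal/mol reaction energy between the reactant and the product, each at its lowest located minimum, in electronic energy at ωB97M-V/def2-TZVP//B3LYP-D3(BJ)/def2-SVP in the gas phase. The blind forecast of -36.0 kcal/mol for the reaction energy in electronic energy between the reactant and the product, each at its lowest located minimum at ωB97M-V/def2-TZVP//B3LYP-D3(BJ)/def2-SVP in the gas phase turned out 8.7 kcal/mol too high.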